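`O=c1o[cH:2][cH:9][cH:5][c:7]1F.CC(C)(C)[C:8]#[CH:3]>>CC(C)(C)[C:8]1=[CH:3][C@@H:2]2OC(=O)[C@@:7]1(F)[CH:5]=[CH:9]2`

`O=c1o[cH:2][cH:9][cH:5][c:7]1F.[CH:8]#[CH:3]>>O=C1O[C@H:2]2[CH:9]=[CH:5][C@:7]1(F)[CH:8]=[CH:3]2`

Read from left to right, both reactions drawn here are of one class: each is a Diels-Alder reaction of a 2-pyrone with an alkyne.

Same in both: the diene partner, a fluorinated pyrone. It is a six-membered ring with one ring oxygen and a carbonyl carbon. Going round from the ring oxygen: C2, C9, C5, C7, then the carbonyl carbon, which closes back to the oxygen. C2, C9 and C5 each carry a hydrogen; C7 carries the fluorine. The other partner is an alkyne with C8-C3 as its triple bond, and C3 carries a hydrogen in both. Two bonds form, C7-C8 and C2-C3, and none breaks as drawn. In the same step C8-C3 drops to a double bond, C7-C5 and C9-C2 each drop to a single bond, and C5-C9 rises to a double bond. The one change is the group on C8: the tert-butyl member has a tert-butyl group there, the hydrogen member a hydrogen. The hydrogen member's alkyne is acetylene. The group sits directly on a reacting atom, the C8 end of the new bond to C7. Each product is a bridged lactone: C2 and C7 are the bridgeheads, C7 still bearing the fluorine, linked by C3 and C8, by C9 and C5, and by the ring oxygen with the carbonyl carbon.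

The zero of both barriers is the separated molecules; the numbers compared are electronic energies in the gas phase; gaps of 1.0 kcal/mol or less are left uncalled; one set of geometries, from B3LYP-D3(BJ)/def2-SVP, serves both levels. At B3LYP-D3(BJ)/def2-SVP, the tert-butyl member has a barrier of 16.1 kcal/mol and the hydrogen member one of 17.4 kcal/mol; the gap is 1.3 kcal/mol, and the lower barrier is the tert-butyl member's. At ωB97M-V/def2-TZVP the calculation gives 22.1 kcal/mol for the tert-butyl member and 21.3 kcal/mol for the hydrogen member: the two lie 0.8 kcal/mol apart, too close to call. Going from B3LYP-D3(BJ)/def2-SVP to ωB97M-V/def2-TZVP, the barrier of the tert-butyl member moves by +6.0 kcal/mol, that of the hydrogen member by +3.9 kcal/mol: the gap (the hydrogen member's barrier less the tert-butyl member's) goes from +1.3 kcal/mol to -0.8 kcal/mol and so moves by 2.1 kcal/mol. Among 533 counted pairs that 315 reactions of the class form, the median size of a barrier's move is 4.6 kcal/mol, that of a gap's move 0.6 kcal/mol; 1.4 kcal/mol or less is the move of eight gaps in ten; counted over the 344 pairs whose gap is called at B3LYP-D3(BJ)/def2-SVP: the same order at ωB97M-V/def2-TZVP in 251, the other order in 14, too close to call in 79; this pair is among those counted. If a further pair of this class is in question, the estimate of the gap at ωB97M-V/def2-TZVP is the gap at B3LYP-D3(BJ)/def2-SVP, to within 1.4 kcal/mol in eight cases of ten; against a gap's 0.6 kcal/mol, a barrier's own median move is 4.6 kcal/mol: twice as much or more; how true either level is lies outside these numbers. For this pair the gap's move is 2.1 kcal/mol: beyond the 1.4 kcal/mol that covers eight cases of ten; the order of the two is called at B3LYP-D3(BJ)/def2-SVP and too close to call at ωB97M-V/def2-TZVP.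

How often such an estimate holds was counted on some computed cases of the class; for further cases it may hold less often.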